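`CC(C)[C:6](C)=[C:5]=O.COC[CH:7]=[O:9]>>COC[C@@H:7]1[C@@:6](C)(C(C)C)[C:5](=O)[O:9]1`

`CC(C)[C:6](C)=[C:5]=O.C[CH:7]=[O:9]>>CC(C)[C@@:6]1(C)[C:5](=O)[O:9][C@@H:7]1C`

Read from left to right, both reactions drawn here are of one class: each is a [2+2] cycloaddition of a ketene with a carbonyl compound to a beta-lactone.

In the methoxymethyl member and the methyl member alike, the ketene is the same molecule: C5 is its carbonyl carbon, double-bonded to C6 and to its own oxygen, and C6 carries a methyl group and an isopropyl group. The other molecule in each case is an aldehyde, with C7 as its carbonyl carbon, O9 as its carbonyl oxygen and a hydrogen on C7 that stays in place. Between these atoms two bonds form, C6-C7 and C5-O9. No atom departs. C6-C5 drops to a single bond, and C7-O9 drops to a single bond. The one change between the two members lies on C7, an atom that gains a bond. In the methoxymethyl member C7 bears a methylene carbon that carries a methoxy group, which places the ether oxygen two bonds from C7; in the methyl member C7 bears a methyl group. Each product is a four-membered ring of C5, C6, C7 and O9, with a carbonyl group at C5. In that ring C6 holds the methyl and isopropyl groups, C7 holds the varied group and its hydrogen, and both centres are drawn with a defined configuration.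

For either member a barrier is the height above the separated molecules; the geometries come from B3LYP-D3(BJ)/def2-SVP for both kinds of energy, the harmonic frequencies from the same level; two barriers that lie 1.0 kcal/mol or less apart count as too close to call; all barriers here come from one level, B3LYP-D3(BJ)/def2-SVP, in the gas phase; a free energy here means 298.15 K and an ideal gas at 1 atm for every molecule; from two separated molecules a barrier in free energy also counts the free motion that is lost when the two move as one at the saddle point, which the electronic energy leaves out.

In electronic energy the calculation gives 20.2 kcal/mol for the methoxymethyl member and 21.5 kcal/mol for the methyl member, a gap of 1.3 kcal/mol with the methoxymethyl member as the lower.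

The methoxymethyl member's barrier stands at 35.5 kcal/mol and the methyl member's at 36.0 kcal/mol in free energy, a gap of 0.5 kcal/mol: too close to call.

Between electronic energy and free energy the two barriers move by +15.3 kcal/mol (the methoxymethyl member) and +14.5 kcal/mol (the methyl member); the gap between the two, counted as the methyl member's barrier less the methoxymethyl member's, changes from +1.3 kcal/mol to +0.5 kcal/mol, by 0.8 kcal/mol.

With 461 pairs of 357 reactions of this class counted, the sizes of the moves have these medians: 14.1 kcal/mol for a barrier, 0.3 kcal/mol for a gap; for eight of ten gaps the move is 0.8 kcal/mol or less; the order that is called in electronic energy, in 338 pairs, stands in free energy in 325, is turned round in none and is too close to call in 13; this pair is one of those counted.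

When a further pair of the class is taken up, what the gap is in electronic energy serves as the estimate in free energy, and 0.8 kcal/mol is what eight of ten keep within; against a gap's 0.3 kcal/mol, a barrier's own median move is 14.1 kcal/mol: twice as much or more; these numbers are on the change of the kind of energy alone, not on how true the harmonic treatment is.

This pair's gap moves by 0.8 kcal/mol, within the 0.8 kcal/mol that eight of ten keep; the pair's order, called in electronic energy, comes too close to call in free energy.

How often such an estimate holds was counted on some computed cases of the class; for further cases it may hold less often.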